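Which bonds have to be made and broken in `COC(=O)[CH:9]=[N+:8]=[N-:4].C[C:1]#[C:7]c1ncco1>>COC(=O)[C@@H:9]1[N:8]=[N:4][C:1](C)=[C:7]1c1ncco1`? Two bonds form, C9-C7 and N4-C1, and none breaks as drawn. C9-N8 drops to a single bond, and C7-C1 drops to a double bond.

The step drawn here, read from left to right, is a 1,3-dipolar cycloaddition of a diazo compound to an alkyne.

What does the diazo compound bring to the step? `COC(=O)[CH:9]=[N+:8]=[N-:4]` is methyl diazoacetate, and its reacting chain runs C9, N8, N4. C9 carries one hydrogen and the methyl ester group. N8 carries the formal positive charge, and the terminal N4 carries the formal negative charge.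

What does the alkyne bring? In `C[C:1]#[C:7]c1ncco1` the triple bond joins C1 and C7. C1 carries a methyl group. C7 carries an oxazole ring, a ring of five atoms with one oxygen and one nitrogen, attached through the carbon that lies between those two heteroatoms.

What is new in the product? `COC(=O)[C@@H:9]1[N:8]=[N:4][C:1](C)=[C:7]1c1ncco1` contains a new ring of five atoms, made up of C9, N8, N4, C1 and C7. C9 now has four single bonds, to its hydrogen, the ester group, N8 and C7, and it is a stereocentre with the configuration drawn. N8 and N4 bear no substituent and carry no formal charge. C1 bears the methyl group, and C7 bears the oxazole ring.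

The geometries come from B3LYP-D3(BJ)/def2-SVP; the barriers, electronic energies in the gas phase, count from the complex of the two partners.

The barrier of this step: 24.4 kcal/mol at B3LYP-D3(BJ)/def2-SVP; 24.7 kcal/mol at B3LYP-D3(BJ)/def2-TZVP; the move, +0.3 kcal/mol.

In its class 54 steps are computed alike, median move +0.7 kcal/mol; the middle eight tenths reach from 0.0 kcal/mol to +1.2 kcal/mol: this step lies inside that span.

The barrier at B3LYP-D3(BJ)/def2-TZVP of a next step computed alike is estimated by its barrier at B3LYP-D3(BJ)/def2-SVP with the class's median added, give or take 0.7 kcal/mol: the sum lay that near in eight of ten or more of the steps counted.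

Left as they are, this step's two barriers are 0.3 kcal/mol apart; adding the median gives 25.1 kcal/mol and leaves 0.4 kcal/mol: within the allowance; on this step the median added makes the miss larger, not smaller.

This step belongs to the 54 steps counted.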